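In `C[C@@:6](C=O)([CH3:4])[N+:7](C)(C)[O-:8]>>C[C:6](C=O)=[CH2:4].C[N:7](C)[OH:8]` the bonds to deal with are H4-O8, which has to be made, and H4-C4 and C6-N7, which have to be broken. As drawn, from left to right, this step is a Cope elimination. The starting molecule is an amine oxide: N7 carries two methyl groups and a formal positive charge, and O8, bonded only to N7, carries a formal negative charge. N7 sits on C6, which also bears an aldehyde group and two methyl groups. The carbon of one of these methyl groups is C4, which holds H4. H4 passes from C4 to O8. C6-N7 breaks, and C4-C6 rises to a double bond. One product is an aldehyde with that double bond on its carbon chain. The other is a neutral hydroxylamine, in which N7 keeps its two methyl groups and O8 holds the former H4. Every structure stays as optimised in the gas phase; a solvent model changes the energy alone; barriers are told in electronic energy, at B3LYP-D3(BJ)/def2-SVP; each barrier stands above the reactant at its lowest located minimum. In the gas phase this step's barrier is 9.6 kcal/mol; in a conductor-like polarizable continuum model of toluene it is 12.0 kcal/mol: the change of medium shifts the barrier by +2.4 kcal/mol. Among the steps counted for the class, 73 in all, the shift of the barrier has +2.4 kcal/mol as its median and +1.4 kcal/mol to +3.0 kcal/mol as the span of eight in ten; this step is one of the counted; it lies within that span. Should a further step of the class come up, the class's rule gives that step's barrier in the conductor-like model of toluene as the one in the gas phase plus 2.4 kcal/mol, the margin being 1.0 kcal/mol, the span's greatest distance from the median; the margin is as wide as the shift scatters in the class and says nothing of a model's accuracy. Put to this step, the rule gives 9.6 kcal/mol plus 2.4 kcal/mol, or 12.0 kcal/mol: to the tenth the barrier computed in the conductor-like model of toluene; with nothing added the gap would be 2.4 kcal/mol. This step's gas-phase barrier is better taken from ωB97M-V/def2-TZVP, which on the same geometries gives 24.0 kcal/mol.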